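In `COC(=O)[C:3]1=[C:2](C2CC2)[N:6](C)[C:9](=[O:1])[C:8]1=[O:7]>>COC(=O)[C:3](/[C:2](C1CC1)=[N:6]/C)=[C:8]=[O:7].[C-:9]#[O+:1]`, which bonds have to be made and broken, and how high is the barrier for that change?

As drawn, from left to right, this step is a loss of carbon monoxide from a pyrrole-2,3-dione to an imidoylketene.

Two bonds have to break, N6-C9 and C9-C8. Both end at C9, the carbon that carries O1. Every other change in the drawn structures is one of bond order, and no new bond forms between atoms that were apart.

Those two bonds are neighbours in the five-membered ring of the reactant, which runs from C3 to C2, N6, C9, C8 and back to C3. Now look at what each ring atom bears. C9 is a carbonyl carbon with O1 on it, and C8 is a second carbonyl carbon with O7 on it, directly bonded to C9. N6 carries a methyl group and is bonded to C2 and C9. C2 carries the cyclopropyl group, C3 carries the methyl ester group, and the double bond of the ring is C3-C2. The cyclopropyl group and the ester group take no part in the bond changes as drawn.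

Once C9 has left the ring, the ring is open, with N6 and C8 as its two ends. C9 departs with O1 alone, and C9-O1 rises to the triple bond of carbon monoxide. N6-C2 rises to a double bond, a new imine unit. C3-C2 drops to a single bond. C8-C3 rises to a double bond, which gives the ketene unit at C3 and C8. C8-O7 is drawn as a double bond on both sides of the arrow.

The geometries come from B3LYP-D3(BJ)/def2-SVP; the barriers, electronic energies in the gas phase, count from the reactant at its lowest located minimum. At B3LYP/def2-SVP this step's barrier is 47.4 kcal/mol, at B3LYP-D3(BJ)/def2-SVP 46.7 kcal/mol: a move by -0.7 kcal/mol. Among the 125 steps of its class computed alike the median move is -0.6 kcal/mol; between -1.1 kcal/mol and -0.2 kcal/mol lie eight of ten: this step lies inside that span. What to allow for on a next step of this class computed alike: 0.5 kcal/mol around the barrier at B3LYP/def2-SVP with the class's median added, as in eight of ten or more of these steps. This step's own sum, 46.8 kcal/mol, misses its barrier at B3LYP-D3(BJ)/def2-SVP by 0.1 kcal/mol: within the allowance; taken as it is, the barrier at B3LYP/def2-SVP misses that at B3LYP-D3(BJ)/def2-SVP by 0.7 kcal/mol; this step is one of the 125 steps counted.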